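`COC(=O)[N-:8][N+:9](C)=[CH2:6].c1csc([C:5]#[CH:3])c1`

Two bonds have to be made, C6-C3 and N8-C5, in `COC(=O)[N-:8][N+:9](C)=[CH2:6].c1csc([C:5]#[CH:3])c1>>COC(=O)[N:8]1[N:9](C)[CH2:6][CH:3]=[C:5]1c1cccs1`. C6-N9 drops to a single bond, and C3-C5 goes from triple to double. The methoxycarbonyl group stays on N8, and the thiophene ring stays on C5. The product holds a five-membered ring. As drawn, from left to right, this step is a 1,3-dipolar cycloaddition of an azomethine imine to an alkyne.

What has to be known about the barrier of this step? How high does the saddle point lie, above which starting point, and in which kind of energy? A number means nothing until those terms are fixed, and here the level is ωB97M-V/def2-TZVP//B3LYP-D3(BJ)/def2-SVP in the gas phase, energies are told in electronic energy and a barrier is measured from the separated molecules, save where something else is named.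

Start with the bare electronic surface, which gives a barrier that comes to 6.8 kcal/mol above the separated molecules, in electronic energy at ωB97M-V/def2-TZVP//B3LYP-D3(BJ)/def2-SVP in the gas phase. Does zero-point energy matter here? Its inclusion brings a barrier that comes to 7.4 kcal/mol above the separated molecules, in electronic energy with zero-point energy at ωB97M-V/def2-TZVP//B3LYP-D3(BJ)/def2-SVP in the gas phase. And enthalpy? The calculation places the saddle point at a barrier that comes to 7.2 kcal/mol above the separated molecules, in enthalpy at ωB97M-V/def2-TZVP//B3LYP-D3(BJ)/def2-SVP in the gas phase.

Free energy is the next thing to ask for. The free energy of activation is the Gibbs energy difference between the saddle point and the starting state, the quantity that enters a rate. For this step, the answer is a barrier that comes to 20.4 kcal/mol above the separated molecules, in free energy (harmonic, 1 atm) at ωB97M-V/def2-TZVP//B3LYP-D3(BJ)/def2-SVP in the gas phase. How much rests on the treatment of the low modes? The Grimme treatment brings a barrier that comes to 21.3 kcal/mol above the separated molecules, in free energy (low modes after Grimme, 1 atm) at ωB97M-V/def2-TZVP//B3LYP-D3(BJ)/def2-SVP in the gas phase. The standard state is a further choice, and the harmonic treatment then has a barrier that comes to 18.5 kcal/mol above the separated molecules, in free energy (harmonic, 1 M) at ωB97M-V/def2-TZVP//B3LYP-D3(BJ)/def2-SVP in the gas phase. With both choices made, the figure stands as a barrier that comes to 19.4 kcal/mol above the separated molecules, in free energy (low modes after Grimme, 1 M) at ωB97M-V/def2-TZVP//B3LYP-D3(BJ)/def2-SVP in the gas phase.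

One question remains open: from where is the count made? All of these figures start from the separated molecules. The other zero yields a barrier that comes to 14.6 kcal/mol above the complex of the two partners, in electronic energy at ωB97M-V/def2-TZVP//B3LYP-D3(BJ)/def2-SVP in the gas phase. In free energy, the same zero yields a barrier that comes to 17.0 kcal/mol above the complex of the two partners, in free energy (harmonic, 1 M) at ωB97M-V/def2-TZVP//B3LYP-D3(BJ)/def2-SVP in the gas phase. How far apart are the two zeros? Counted from the complex of the two partners the barrier in electronic energy at B3LYP-D3(BJ)/def2-SVP in the gas phase is 9.8 kcal/mol higher than counted from the separated molecules. Keep basis-set superposition in mind: with a double-zeta basis, partners that sit close use each other's basis functions, so the complex and the saddle point both come out a few kcal/mol too low relative to the separated molecules.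

Where does the step lead? The path has a -55.1 kcal/mol reaction energy between the minima at the two ends of the path, in electronic energy at B3LYP-D3(BJ)/def2-SVP in the gas phase. It also has a -56.5 kcal/mol reaction energy between the minima at the two ends of the path, in electronic energy at ωB97M-V/def2-TZVP//B3LYP-D3(BJ)/def2-SVP in the gas phase.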